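Start with what is drawn. In `CC[C:2](C)=[N+:9]=[N-:8]` the carbon C2 carries an ethyl group and a methyl group, and its chain runs on through N9 to the terminal N8. In propene, `C[CH:6]=[CH2:5]`, C6 carries a methyl group and C5 is a methylene end. What has to happen? Two bonds form, one from C2 and one from N8, and a ring of five atoms closes.

Which end of propene does C2 reach? That is your first fork. Path 3 is `CC[C:2](C)=[N+:9]=[N-:8].C[CH:6]=[CH2:5]>>CC[C@:2]1(C)[N:9]=[N:8][CH2:5][C@H:6]1C`, with C2-C6 and N8-C5 as the new bonds, and its product is `CC[C@]1(C)N=NC[C@H]1C`. Path 4 makes the same two bonds and ends in `CC[C@]1(C)N=NC[C@@H]1C`. Path 2 is `CC[C:2](C)=[N+:9]=[N-:8].C[CH:6]=[CH2:5]>>CC[C@:2]1(C)[N:9]=[N:8][C@@H:6](C)[CH2:5]1`, with C2-C5 and N8-C6 as the new bonds, and its product is `CC[C@@:2]1(C)[CH2:5][C@H:6](C)[N:8]=[N:9]1`. Path 1 makes those same two bonds and ends in `CC[C@@:2]1(C)[CH2:5][C@@H:6](C)[N:8]=[N:9]1`. Compare the drawn products within each pair, and you see the second fork: the configuration at C6.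

What can the structures alone tell you? The forecaster reasoned that C2 would be the nucleophilic end of the dipole and N8 the electron-poor end. It reasoned that C5 would be the better site for C2 to attack because the methyl group on C6 should push electron density toward C5, but that argument is mistaken: extra electron density makes a carbon less attractive to a nucleophile, not more. The forecaster expected that path 3 and path 4 would bring three groups onto adjacent ring atoms at the transition state. It reasoned that this would add a cost on top of the supposed electronic mismatch. Path 1 and path 2 should therefore lie clearly below path 3 and path 4. The forecaster argued that the propene methyl would do slightly better near the methyl on C2 than near the ethyl. It judged that this small effect would put path 2 just below path 1. The forecaster expected a larger effect in path 3 and path 4 with the substituted ring atoms directly bonded. It reasoned that path 3 would put the propene methyl beside the methyl and path 4 beside the ethyl, so path 3 should lie below path 4.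

Energies are given in electronic energy at ωB97M-V/def2-TZVP//B3LYP-D3(BJ)/def2-SVP in the gas phase, unless something else is named, and a barrier is counted from the separated molecules. The blind forecast that the barriers would rise in the order path 2, path 1, path 3 and path 4 holds as far as the calculation tells them apart: in rising order of the barrier in electronic energy above the separated molecules at ωB97M-V/def2-TZVP//B3LYP-D3(BJ)/def2-SVP in the gas phase: path 1, 12.6 kcal/mol, and path 2, 12.7 kcal/mol, about the same; path 3, 14.5 kcal/mol, and path 4, 14.6 kcal/mol, about the same.

Now walk up to the saddle points themselves. By bond order is meant the Wiberg bond order in the IAO basis, at B3LYP-D3(BJ)/def2-SVP. Begin with path 3, whose saddle point shows lengths of 2.29 Å for C2-C6 and 2.24 Å for N8-C5 at the transition state of path 3. How far have those bonds come? On average the two forming bonds stand at 34% of their change in bond order, with a synchronicity of 0.96 at the transition state of path 3. C2-C6 and N8-C5 are about equally far along at the transition state of path 3.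

Path 2 has lengths of 2.25 Å for C2-C5 and 2.31 Å for N8-C6 at the transition state of path 2. Its progress reads differently: on average the two forming bonds stand at 31% of their change in bond order, with a synchronicity of 0.91 at the transition state of path 2.

On path 4 you find lengths of 2.29 Å for C2-C6 and 2.24 Å for N8-C5 at the transition state of path 4. On average the two forming bonds stand at 34% of their change in bond order, with a synchronicity of 0.96 at the transition state of path 4. At the transition state of path 4, C2-C6 and N8-C5 are about equally far along.

Path 1 has lengths of 2.25 Å for C2-C5 and 2.31 Å for N8-C6 at the transition state of path 1. There on average the two forming bonds stand at 32% of their change in bond order, with a synchronicity of 0.91 at the transition state of path 1.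

Where on the way do these saddle points stand? The transition state is early in all four paths.

Now take the barriers pair by pair. For the two paths that make C2-C5, the barrier in electronic energy above the separated molecules at ωB97M-V/def2-TZVP//B3LYP-D3(BJ)/def2-SVP in the gas phase of path 2 and that of path 1 lie 0.1 kcal/mol apart, which counts as about the same. Path 1 and path 2 lie too close to name a winner. Across the first fork, the barrier in electronic energy above the separated molecules at ωB97M-V/def2-TZVP//B3LYP-D3(BJ)/def2-SVP in the gas phase of path 3 lies 1.9 kcal/mol above that of path 1.

How far do the gaps hang on the method? Path 3 has a barrier of 11.2 kcal/mol in electronic energy above the separated molecules at B3LYP-D3(BJ)/def2-SVP in the gas phase on path 3. Path 2 has a barrier of 9.4 kcal/mol in electronic energy above the separated molecules at B3LYP-D3(BJ)/def2-SVP in the gas phase on path 2.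

Turn to the four products: in rising order of the reaction energy in electronic energy between the separate, relaxed molecules of the two sides at ωB97M-V/def2-TZVP//B3LYP-D3(BJ)/def2-SVP in the gas phase: path 2, -44.5 kcal/mol, and path 1, -44.2 kcal/mol, about the same; path 3, -41.5 kcal/mol, and path 4, -40.8 kcal/mol, about the same. Does the reaction energy go along with the barrier here?

Among the four paths, in every pair that differs in both, the lower barrier in electronic energy above the separated molecules at ωB97M-V/def2-TZVP//B3LYP-D3(BJ)/def2-SVP in the gas phase goes with the lower reaction energy between the separate, relaxed molecules of the two sides.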